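Here is the step, and I start with the groups next to the metal: `Cc1ccc2c(c1)[C:5](=[O:6])C[C@H](c1cccnc1)O2.[RuH:4]<-1<-2<-3<-4<-5<-6([N](CC[NH2:1]6)S(=O)(C)=O)<-[c]6([cH]5[cH]4[c]3([cH]2[cH]61)C(C)C)C>>Cc1ccc2c(c1)[C@H:5]([OH:6])C[C@H](c1cccnc1)O2.[Ru:4]<-1<-2<-3<-4<-56([N](S(=O)(C)=O)CC[NH:1]6)<-[cH]6[c]1([cH]5[cH]4[c]2(C)[cH]36)C(C)C`. In the starting complex Ru4 carries cymene and a mesylated ethylenediamine. Ru4 also carries the hydride H4. The diamine sits on the metal as a chelate through both of its nitrogens, forming a ring with Ru4, with the sulfonylated nitrogen at one end and the amine nitrogen N1 at the other. N1 carries H1, among its hydrogens. That puts H4 and H1 on neighbouring atoms of one unit, with the Ru4-N1 bond between them.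

A neural network potential named OrbMol v2 produced both energies and geometries. The partner is a ketone, with C5 double-bonded to O6. C5 belongs to a ring that also holds a ring oxygen and is fused to a benzene ring bearing a methyl group. A pyridyl group sits on the stereocentre beside that ring oxygen, with a methylene group between it and C5. The change drawn is a transfer of two hydrogens, one from ruthenium and one from nitrogen, to a carbonyl group. As the drawing has it, C5-H4 and O6-H1 form, and Ru4-H4 and N1-H1 break. The product drawn is an alcohol, with C5 as a new stereocentre, and the metal ends up without its hydride, still bonded to both nitrogens of the diamine.

Now, what does the drawing leave open? Do the partners stay together as one unit, or drift apart? How do they sit against each other? At the transition state, how far has each hydrogen gone, and do they travel in step? Is there a stop on the way?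

The two molecules lie together as one complex at the start and at the end. In the arrangement computed, the aromatic ring on C5 faces the ring ligand of Ru4. No bond lengths are given for the start and the end, as too few were checked.

On to the saddle point itself. Ru4-H4 reads 1.87 Å at the top of the barrier, and C5-H4 is 1.23 Å at the top of the barrier. At the top of the barrier N1-H1 comes to 1.19 Å, and O6-H1 comes to 1.30 Å at the top of the barrier. O6-C5 measures 1.33 Å at the top of the barrier, and Ru4-N1 is 2.09 Å at the top of the barrier. The angle Ru4-H4-C5 is 148° at the top of the barrier, and the angle N1-H1-O6 measures 164° at the top of the barrier. Reading these together, the hydride still bridges metal and carbon at the transition state, nearer to carbon, while the proton is on the move.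

Now the energies. OrbMol v2 was fitted to ωB97M-V/def2-TZVPD; a small network trained at this level on similar steps corrected the electronic energies. The electronic energies hold no zero-point energy, and a hydrogen moves in this step. Numbers mean gas-phase electronic energy, counted from the first minimum. The step climbs to a saddle point 17.5 kcal/mol above the start. The barrier counts from one arrangement and conformer of the partners, and a lower one is not ruled out. The end lies 9.9 kcal/mol above the start. Back to my last question: a stop on the way, at an ion pair in which only the hydride has moved, is not ruled out by this method, and it would mean a second saddle point.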